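`C=C(C(=O)/C(=C\C(=O)OC)OC)[C@@H](C)[C:6](C)=[O:5].[RuH2:4]<-1<-2(<-[C-]#[O+])<-[NH:1](CC[P]1(C(C)C)C(C)C)CC[P]2(C(C)C)C(C)C`

The organic partner, a methyl ketone with an enone and a methyl ester at its far end, holds no bond to the metal, and O5 sits on C6. The step reads `C=C(C(=O)/C(=C\C(=O)OC)OC)[C@@H](C)[C:6](C)=[O:5].[RuH2:4]<-1<-2(<-[C-]#[O+])<-[NH:1](CC[P]1(C(C)C)C(C)C)CC[P]2(C(C)C)C(C)C>>C=C(C(=O)/C(=C\C(=O)OC)OC)[C@@H](C)[C@@H:6](C)[O-:5].[RuH+:4]<-1<-2(<-[C-]#[O+])<-[P](C(C)C)(C(C)C)CC[NH:1]2CC[P]1(C(C)C)C(C)C`.

The change drawn is a hydride transfer from ruthenium to a carbonyl carbon, which gives an ion pair. As drawn, C6-H4 forms, and Ru4-H4 breaks. Both energies and geometries were computed with OrbMol v2 (a neural network potential). At the start Ru4 bears carbon monoxide and an amine pincer with two diisopropylphosphino arms. Ru4 also carries a further hydride. In the drawing an arrow marks a bond for which the ligand gives both electrons. At the start the two drawn molecules form one complex.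

The forecaster was given the drawing, the kind of step, the method and a note on the starting form, and no number. The forecaster reasoned that H4 sat opposite the other hydride, and that this mutual push left H4 loose and rich in electrons, with the phosphine arms keeping the centre rich and the carbon monoxide opposing only slightly. It expected H1 to stay on N1 and to stabilise the growing negative charge through a hydrogen bond to O5, with the hydride attacking from outside and the ketone never first attaching to the metal. It judged C6 moderately electrophilic and somewhat hindered by its branched neighbour and the isopropyl groups, and it gave the enone no direct part. The forecaster took charge separation in the gas phase as the price of the step, and reasoned that electrostatics and the hydrogen bond would hold the cationic metal fragment and the alkoxide strongly together, leaving the product only modestly uphill. It supposed that the start was a hydrogen-bonded complex, which added a little to the climb. It placed the barrier a modest margin above the endothermicity and expected a somewhat late saddle, with the hydride well on its way and Ru4-H4 stretched.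

OrbMol v2 was fitted to ωB97M-V/def2-TZVPD; a small network trained at this level on like steps corrected its electronic energies. Zero-point energy is missing from the electronic energies, and a hydrogen moves in this step. The measure is gas-phase electronic energy, from the starting minimum. The hydride crosses a saddle point 9.9 kcal/mol above the start. One arrangement and conformer of the partners was followed, and a lower one may exist. The guess of 12.0 kcal/mol for the barrier was 2.1 kcal/mol too high. Counted from the start, the final form is 5.7 kcal/mol higher. The product form then faces a barrier that comes to 4.2 kcal/mol for the way back. The guess for end minus start, 7.0 kcal/mol, turned out 1.3 kcal/mol too high.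

C6-H4 is 1.62 Å in the transition state. For C6-H4 in the transition state the forecast came to 1.50 Å, 0.12 Å too short. Ru4-H4 measures 1.77 Å in the transition state. On Ru4-H4 in the transition state the forecaster gave 1.85 Å, which is 0.08 Å too long. At the saddle point O5···H1 comes to 1.84 Å, and N1-H1 is 1.03 Å at the saddle. O5-C6 is 1.25 Å at the saddle point, and Ru4-N1 comes to 2.18 Å in the transition state. At the transition state the angle Ru4-H4-C6 comes to 143°, and the angle N1-H1-O5 is 156° at the transition state. H1 stays on N1, and at the end it holds O5 in an ion pair, and its own move was not followed. At the end H4 still bridges to Ru4, though no bond is drawn. No bond lengths are given for the start and the end, as too few were checked.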